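Read as drawn, the two azides `C[Si](C)(C)[N:2]=[N+:5]=[N-:3]` and `N#CC[N:2]=[N+:5]=[N-:3]` differ in the group on N2, a trimethylsilyl group in the one and a cyanomethyl group in the other. Both meet the alkyne `[CH:6]#[C:4]c1ccco1`, whose furan ring sits on C4 while C6 is the terminal carbon bearing hydrogen. For the trimethylsilyl member the reaction is `C[Si](C)(C)[N:2]=[N+:5]=[N-:3].c1coc([C:4]#[CH:6])c1>>C[Si](C)(C)[n:2]1[n:5][n:3][c:4](-c2ccco2)[cH:6]1`. Two bonds form, N2-C6 and N3-C4, and a triazole ring closes. The changed group therefore stands directly on an atom that gains a bond, and the terminal nitrogen N3 lies two atoms away from it along the azide.

From the structures, the forecaster reasoned that the furan ring would raise the filled frontier orbital of the alkyne and make C4 nucleophilic, probably mistaking C4 for the nucleophilic end, which with this donor ring should be the terminal carbon C6. The cyano group was thought to pull density out of N2 through the methylene carbon. That pull would lower the empty orbital of the azide and make N3 more electrophilic toward C4. The forecaster expected this azide to bend more easily as well. The forecaster reasoned that silicon would push density onto N2 and make a poorer match with this alkyne. The forecaster expected the cyanomethyl azide to have the lower barrier and also named a size for the gap.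

Here the level is ωB97M-V/def2-TZVP//B3LYP-D3(BJ)/def2-SVP in the gas phase, energies are told in electronic energy and a barrier is measured from the separated molecules, save where something else is named. On the ordering of the two members, the blind forecast that the cyanomethyl member would have the lower barrier holds: the barrier in electronic energy above the separated molecules at ωB97M-V/def2-TZVP//B3LYP-D3(BJ)/def2-SVP in the gas phase for the cyanomethyl member, 18.7 kcal/mol, is lower than that for the trimethylsilyl member, 20.3 kcal/mol. The blind forecast of 2.0 kcal/mol for the gap by which the cyanomethyl member would lie below the other, both barriers taken in electronic energy above the separated molecules at ωB97M-V/def2-TZVP//B3LYP-D3(BJ)/def2-SVP in the gas phase, came out 0.4 kcal/mol too large, which counts as a hit. In the calculation, the barrier in electronic energy above the separated molecules at ωB97M-V/def2-TZVP//B3LYP-D3(BJ)/def2-SVP in the gas phase of the trimethylsilyl member lies 1.6 kcal/mol above that of the cyanomethyl member.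

Now the two transition states. By bond order is meant the Wiberg bond order in the IAO basis, at B3LYP-D3(BJ)/def2-SVP. The group stands on N2. The bond to ask about next is N2-C6. There, N2-C6 at the transition state of the cyanomethyl member, 2.17 Å, is longer than that bond at the transition state of the trimethylsilyl member, 2.12 Å. The other new bond, N3-C4, belongs to the terminal nitrogen. N2-C6 at the transition state of the trimethylsilyl member, 2.12 Å, is shorter than N3-C4, 2.24 Å, and N3-C4 at the transition state of the cyanomethyl member, 2.25 Å, is longer than N2-C6, 2.17 Å. In terms of progress, N2-C6 and N3-C4 are about equally far along at the transition state of the trimethylsilyl member, and N2-C6 and N3-C4 are about equally far along at the transition state of the cyanomethyl member. The two members are about the same in the N3-C4 distance, the share of its change in bond order that N2-C6 has made and the share of its change in bond order that N3-C4 has made, all at the transition state. The transition state is early in both members.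

The step ends at the two triazoles `C[Si](C)(C)n1cc(-c2ccco2)nn1` and `N#CCn1cc(-c2ccco2)nn1`. For these end points, the reaction energy in electronic energy between the separate, relaxed molecules of the two sides at ωB97M-V/def2-TZVP//B3LYP-D3(BJ)/def2-SVP in the gas phase for the cyanomethyl member, -75.3 kcal/mol, is lower than that for the trimethylsilyl member, -69.6 kcal/mol. For the level of the geometries themselves, the barrier in electronic energy above the separated molecules at B3LYP-D3(BJ)/def2-SVP in the gas phase for the trimethylsilyl member, 15.0 kcal/mol, is higher than that for the cyanomethyl member, 12.9 kcal/mol.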